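Begin with the left-hand side of this step and read off the groups around the reacting atoms: `Clc1cccc(C[S@@H+:6][SiH2-:2])c1>>Clc1cccc(C[S:6][SiH3:2])c1`. S6 has three neighbours: the hydrogen H6, the silicon Si2, and a methylene group leading to a benzene ring with a chlorine on it. Si2 carries two further hydrogens. What about the formal charges? S6 is drawn with a plus and Si2 with a minus, and on the right-hand side both charges are gone. There the former H6 stands on Si2, so the Si2-H6 bond forms and the S6-H6 bond breaks.

The step drawn here, read from left to right, is a shift of a hydrogen from sulfur to silicon in the Lewis adduct of a silylene with a single thiol molecule, the second half of the insertion into the S-H bond, computed in the gas phase.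

Where do the geometries come from? The saddle point and the minima on both sides were optimised at B3LYP-D3(BJ)/def2-SVP, and every other level you will meet is a single point on those geometries. Now you have three questions. How high is the barrier at that level? How far does the number differ from level to level? And what is the reaction energy at each one?

One convention comes before any number: unless the sentence names something else, read every energy as electronic energy at B3LYP-D3(BJ)/def2-SVP in the gas phase and every barrier as measured from the reactant at its lowest located minimum.

Start with the geometry's own level, where the calculation gives a barrier of 15.4 kcal/mol at B3LYP-D3(BJ)/def2-SVP in the gas phase, in electronic energy, above the reactant at its lowest located minimum. Beside that barrier stands a -44.2 kcal/mol reaction energy at B3LYP-D3(BJ)/def2-SVP in the gas phase, in electronic energy, between the reactant and the product, each at its lowest located minimum.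

Now change the basis set alone and you arrive at B3LYP-D3(BJ)/def2-TZVP. This single point comes to a barrier of 17.0 kcal/mol at B3LYP-D3(BJ)/def2-TZVP//B3LYP-D3(BJ)/def2-SVP in the gas phase, in electronic energy, above the reactant at its lowest located minimum. With it you get a -44.3 kcal/mol reaction energy at B3LYP-D3(BJ)/def2-TZVP//B3LYP-D3(BJ)/def2-SVP in the gas phase, in electronic energy, between the reactant and the product, each at its lowest located minimum. And against the geometry's own level? Going from B3LYP-D3(BJ)/def2-SVP to B3LYP-D3(BJ)/def2-TZVP//B3LYP-D3(BJ)/def2-SVP, in electronic energy in the gas phase, raises the barrier, counted from the reactant at its lowest located minimum, by 1.6 kcal/mol.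

What about B3LYP/6-31G(d)? For this step you find a barrier of 18.8 kcal/mol at B3LYP/6-31G(d)//B3LYP-D3(BJ)/def2-SVP in the gas phase, in electronic energy, above the reactant at its lowest located minimum. The product side is placed by a -44.3 kcal/mol reaction energy at B3LYP/6-31G(d)//B3LYP-D3(BJ)/def2-SVP in the gas phase, in electronic energy, between the reactant and the product, each at its lowest located minimum. Going from B3LYP-D3(BJ)/def2-SVP to B3LYP/6-31G(d)//B3LYP-D3(BJ)/def2-SVP, in electronic energy in the gas phase, raises the barrier, counted from the reactant at its lowest located minimum, by 3.4 kcal/mol.

Turn next to M06-2X/6-31G(d). The same saddle point now stands at a barrier of 19.3 kcal/mol at M06-2X/6-31G(d)//B3LYP-D3(BJ)/def2-SVP in the gas phase, in electronic energy, above the reactant at its lowest located minimum. The product comes in at a -47.3 kcal/mol reaction energy at M06-2X/6-31G(d)//B3LYP-D3(BJ)/def2-SVP in the gas phase, in electronic energy, between the reactant and the product, each at its lowest located minimum. Going from B3LYP-D3(BJ)/def2-SVP to M06-2X/6-31G(d)//B3LYP-D3(BJ)/def2-SVP, in electronic energy in the gas phase, raises the barrier, counted from the reactant at its lowest located minimum, by 3.9 kcal/mol.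

That leaves one more name, taken with two basis sets. Its first entry, ωB97X-D/def2-SVP, has a barrier of 17.3 kcal/mol at ωB97X-D/def2-SVP//B3LYP-D3(BJ)/def2-SVP in the gas phase, in electronic energy, above the reactant at its lowest located minimum. Alongside it you read a -47.0 kcal/mol reaction energy at ωB97X-D/def2-SVP//B3LYP-D3(BJ)/def2-SVP in the gas phase, in electronic energy, between the reactant and the product, each at its lowest located minimum. Going from B3LYP-D3(BJ)/def2-SVP to ωB97X-D/def2-SVP//B3LYP-D3(BJ)/def2-SVP, in electronic energy in the gas phase, raises the barrier, counted from the reactant at its lowest located minimum, by 1.9 kcal/mol.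

And the second entry, ωB97X-D/def2-TZVP? The calculation arrives at a barrier of 18.9 kcal/mol at ωB97X-D/def2-TZVP//B3LYP-D3(BJ)/def2-SVP in the gas phase, in electronic energy, above the reactant at its lowest located minimum. Next to it stands a -46.8 kcal/mol reaction energy at ωB97X-D/def2-TZVP//B3LYP-D3(BJ)/def2-SVP in the gas phase, in electronic energy, between the reactant and the product, each at its lowest located minimum. Going from B3LYP-D3(BJ)/def2-SVP to ωB97X-D/def2-TZVP//B3LYP-D3(BJ)/def2-SVP, in electronic energy in the gas phase, raises the barrier, counted from the reactant at its lowest located minimum, by 3.5 kcal/mol.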